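Which bonds have to be made and broken in `[H]/[N:6]=[CH:9]/C(=O)O.O=[CH:8]O>>O=C(O)[CH2:9][NH:6][C:8](=O)O`, and what does the barrier of this step come to in two kinds of calculation?

C9-H8 and N6-C8 have to be made, C8-H8 has to be broken, and C9-N6 drops to a single bond. The bonds that change in this step: a carbon-hydrogen bond forms, a carbon-nitrogen bond forms, a carbon-hydrogen bond breaks and a carbon-nitrogen double bond becomes a single bond; the members of its class, steps that start from two molecules, drawn from a public data set and recomputed here, share this pattern. For the class it counts which bonds change and which of them share an atom, nothing else in the molecules; no member has more than 9 non-hydrogen atoms. Now look at what sits on those atoms. In the imine `[H]/[N:6]=[CH:9]/C(=O)O`, N6 carries one hydrogen and its double bond to C9, and C9 carries one hydrogen and a carboxylic acid group. The other molecule is formic acid, `O=[CH:8]O`, where C8 carries H8, a carbonyl oxygen and a hydroxyl group. H8 passes from C8 to C9, and N6 takes up C8 in its place. At the saddle point, C9, N6, C8 and H8 make up a ring of four atoms. In the product `O=C(O)[CH2:9][NH:6][C:8](=O)O`, C9 is a methylene carbon bearing the former H8, its own hydrogen, N6 and the carboxylic acid group. N6 is a carbamic acid nitrogen bearing C9, C8 and one hydrogen, and C8 bears N6 beside its carbonyl oxygen and hydroxyl group.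

Counted from the separated molecules: electronic energies, gas phase, geometries from B3LYP-D3(BJ)/def2-SVP throughout. This step's barrier reads 79.8 kcal/mol at M06-2X/def2-TZVP and 79.9 kcal/mol at ωB97M-V/def2-TZVP, a move by +0.1 kcal/mol. The class's own record, 32 steps computed alike: a median move of +0.1 kcal/mol, eight of ten from -1.1 kcal/mol to +0.7 kcal/mol: this step lies inside that span. In the median the class hardly moves, by +0.1 kcal/mol: what matters is the allowance; take the barrier at M06-2X/def2-TZVP of a next step computed alike and add the median of its class; the barrier at ωB97M-V/def2-TZVP should lie within 1.2 kcal/mol of that: eight of ten or more of the counted steps lay inside. With nothing added this step's barriers at M06-2X/def2-TZVP and at ωB97M-V/def2-TZVP lie 0.1 kcal/mol apart; the class's median added gives a sum of 79.9 kcal/mol, 0.0 kcal/mol away: within the allowance. This step is itself among the 32 steps counted.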